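Let me start with what the forecaster could see, and what it could not. It had the structures, the bonds that change, the level, the medium and the question asked of it. Every number of the calculation stayed hidden from it. Here is the drawing: `C/[CH:4]=[CH:1]/[CH2:7][O:5]/[CH:3]=[CH:8]\c1ccc([N+](=O)[O-])cc1>>C[C@H:4]([CH:1]=[CH2:7])[C@@H:8](c1ccc([N+](=O)[O-])cc1)[CH:3]=[O:5]`.

As drawn, from left to right, this step is a Claisen-type [3,3]-sigmatropic rearrangement of an allyl vinyl or allyl aryl ether, sulfide or amine.

What can you read off the drawing? On the left, C4 carries a methyl group and is double-bonded to C1. C1 is joined to C7, C7 to O5 and O5 to C3. C3 is double-bonded to C8, and C8 carries the para-nitrophenyl group. Walk along that chain and you count six atoms from C4 to C8. On the right, O5-C7 breaks and C8-C4 forms. C3-O5 rises to a double bond, which gives an aldehyde, and C7-C1 rises to a double bond too. C8-C3 drops to a single bond, and so does C1-C4.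

How would you get from that to a barrier? The forecaster reasoned that a unimolecular passage through a six-membered cyclic transition state would cost little entropy. It thought that stretching the carbon-oxygen bond would carry the barrier, with the new carbon-carbon bond only partly made. The forecaster argued that conjugation of the aryl ring with C8 should lower the barrier. It judged that the methyl group on C4 would add a mild cost. The forecaster assumed that the cis placement of the aryl group would give back a part of its benefit. The forecaster concluded that the barrier should sit somewhat below that of an unsubstituted allyl vinyl ether.

And the look of the saddle point? The forecaster reasoned that conjugation at C8 would push the transition state toward a looser, more dissociative arrangement. O5-C7 would be stretched past a normal ether bond, and C8-C4 would still be long. The forecaster concluded that both bonds would have changed about equally, which would make the transition state central.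

Now you open the calculation. The setting, unless another is named: free energy (low modes after Grimme, 1 atm), ωB97M-V/def2-TZVP//B3LYP-D3(BJ)/def2-SVP, the gas phase, with a barrier measured from the reactant at its lowest located minimum.

How high is the climb? The calculation reports a 30.2 kcal/mol barrier at ωB97M-V/def2-TZVP//B3LYP-D3(BJ)/def2-SVP in the gas phase, in free energy (low modes after Grimme, 1 atm), above the reactant at its lowest located minimum. The blind forecast of 26.0 kcal/mol for the barrier in free energy (low modes after Grimme, 1 atm) above the reactant at its lowest located minimum at ωB97M-V/def2-TZVP//B3LYP-D3(BJ)/def2-SVP in the gas phase turned out 4.2 kcal/mol too low. Over the whole step, it gives a reaction energy of -12.3 kcal/mol at ωB97M-V/def2-TZVP//B3LYP-D3(BJ)/def2-SVP in the gas phase, in free energy (low modes after Grimme, 1 atm), between the reactant and the product, each at its lowest located minimum.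

Next, take the bond that breaks. Along the path you meet O5-C7 measuring 1.43 Å at the reactant end of the path, and then O5-C7 measuring 2.08 Å at the transition state. The forecast of 1.92 Å for O5-C7 turned out 0.16 Å too short.

What about the bond that forms? Walking back from the right of the arrow, you meet C8-C4 measuring 1.57 Å at the product end of the path, and then C8-C4 measuring 2.52 Å at the transition state. The forecast of 2.30 Å for C8-C4 turned out 0.22 Å too short.

How far have the bonds come at that point? By bond order is meant the Wiberg bond order in the IAO basis, by charge the IAO charge, at B3LYP-D3(BJ)/def2-SVP. For the two bonds on which the step turns, the calculation has a C8-C4 bond order of 0.23 at the transition state and an O5-C7 bond order of 0.31. Around the ring stand a C3-O5 bond order of 1.47 and a C7-C1 bond order of 1.46. Beside them stand a C8-C3 bond order of 1.40 and a C1-C4 bond order of 1.48.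

Now look at the charges at the two ends of the bond that breaks. The calculation sets O5 with a charge of -0.32 e at the reactant end of the path beside O5 with a charge of -0.43 e at the transition state. It sets C7 with a charge of -0.04 e at the reactant end of the path beside C7 with a charge of -0.13 e at the transition state.

What does the path look like as a whole? The path has a single stage. Along the path O5-C7 changes before C8-C4. At the transition state, C8-C4 is less advanced than O5-C7.

And how much of the way has each bond covered? O5-C7 has covered 66% of the way to its product bond order at the transition state. C8-C4 has covered 25% of the way to its product bond order. So the two bonds have changed less equally than the forecaster guessed, with O5-C7 ahead. The two forming and breaking bonds have made 45% of their change in bond order on average. The blind forecast that the transition state would be central holds: this is a central transition state.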